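How high is the barrier of the step `C(=C/C)(C)\[C:4](=[CH:9]\[C@@]1([C@]2(C)[C@](C(CCC2)(C)C)(CC[C@]1(O)C)O)O)[O:8][CH2:7][CH:5]=[CH2:6]>>[C@H:9]([C:4](/C(C)=C/C)=[O:8])([CH2:6][CH:5]=[CH2:7])[C@]1(O)[C@]2(CCCC(C)(C)[C@]2(O)CC[C@@]1(C)O)C`, and how long are C6-C9 and C7-O8 in the transition structure?

On seeing the structures, the forecaster pictured one concerted six-membered shift that would break C7-O8 and bond C6 to the enol terminus C9. It expected the ether to become a ketone conjugated with the remaining alkene. The forecaster judged the unsubstituted parent system a fair yardstick for the barrier. It reasoned that the alkenyl group on C4 would conjugate with the developing carbonyl and delocalise the enol fragment. That should stabilise the transition state and favour more extensive cleavage of C7-O8, which should lower the barrier. The forecaster expected the tertiary carbinol centre on C9 to oppose the approach of C6 and to keep the forming bond long. It expected the substituted enol ether to destabilise the reactant slightly, so the net penalty should be small. The forecaster thought that the hydroxyl groups near O8 would interact with it in the reactant and at the transition state alike, with little net effect or a slight lowering. The forecaster concluded that the barrier should lie under that of the parent. It expected C7-O8 to be stretched clearly beyond its normal length at the transition state. It expected C6-C9 to stay long too, reflecting dissociative character and the substitution at C9.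

The step is a Claisen rearrangement of an allyl enol ether. In the reactant, C4 carries O8, the alkenyl group and a double bond to C9, and C9 bears the ring carbon with its hydroxyl group. O8 links C4 to C7, and C7 is joined to C5, which has a double bond to C6. Between the drawn sides, C6-C9 forms and C7-O8 breaks. C4-C9 becomes a single bond and O8-C4 turns into a double bond. C5-C7 becomes double and C6-C5 drops to a single bond. The product is a ketone at C4 with the allyl group on C9.

Behind both energies and geometries stands OrbMol v2, a neural network potential. Gas-phase electronic energy is meant, measured from the minimum at the start of the path, except where stated. The step has a reaction energy that comes to -12.7 kcal/mol between the two end minima. In the forward direction the calculation shows a barrier that comes to 30.6 kcal/mol; the blind forecast of 26.0 kcal/mol for the barrier lies 4.6 kcal/mol under the calculated value. The path was followed from a single starting conformer.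

GFN2-xTB provided the Wiberg bond orders. Around C4 the calculation shows an O8-C4 bond order of 1.34 at the saddle point and a C4-C9 bond order of 1.43. Among the allyl carbons it has a C5-C7 bond order of 1.40 and a C6-C5 bond order of 1.54. The two bonds drawn as breaking and forming carry a C7-O8 bond order of 0.41 and a C6-C9 bond order of 0.30.

The optimised structures have C7-O8 at 1.43 Å at the reactant end of the path, and C7-O8 measuring 1.95 Å at the saddle. The guess of 2.02 Å for C7-O8 is 0.07 Å longer than the calculated value. For the forming bond they have C6-C9 at 1.56 Å at the end of the path, and C6-C9 measuring 2.31 Å in the transition state. The guess of 2.38 Å for C6-C9 is 0.07 Å longer than the calculated value. The potential approximates ωB97M-V/def2-TZVPD. A fit to DFT on steps of this kind lowered the energy of the saddle point by three tenths of a kcal/mol.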